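Question: what barrier does the calculation give for the step `C/[N+:3]([CH2-:5])=[CH:1]/C#N.CC(=O)O[CH:6]=[CH2:9]>>CC(=O)O[C@H:6]1[CH2:5][N:3](C)[C@H:1](C#N)[CH2:9]1`, and what does this step say about a next one of its class?

As drawn, `C/[N+:3]([CH2-:5])=[CH:1]/C#N` has a cyano group on C1 and a methyl group on N3, the atom between C1 and C5, and `CC(=O)O[CH:6]=[CH2:9]` has an acetate group bound through its oxygen to C6. The step drawn here, read from left to right, is a 1,3-dipolar cycloaddition of an azomethine ylide to an alkene.

In the ylide, N3 bears a formal positive charge and C5, a methylene end, a formal negative charge. N3 is doubly bonded to C1, which also carries one hydrogen, and singly bonded to C5 and to its methyl group. The alkene is vinyl acetate: C6 carries one hydrogen beside the acetate oxygen, and C9 is its unsubstituted methylene end. Two bonds form: C1-C9 joins the cyano-bearing carbon of the ylide to the methylene end of the alkene, and C5-C6 joins the methylene end of the ylide to the acetate-bearing carbon. C9-C6 drops to a single bond. The transition state of the calculation has the endo shape.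

The product `CC(=O)O[C@H:6]1[CH2:5][N:3](C)[C@H:1](C#N)[CH2:9]1` is a saturated five-membered ring with one nitrogen. In it N3 is neutral, with three single bonds, one of them to its methyl group. C1 bears the cyano group and one hydrogen, C6 bears the acetate group and one hydrogen, and C5 and C9 are ring methylene groups.

Geometries from B3LYP-D3(BJ)/def2-SVP; on them electronic energies in the gas phase, barriers from the complex of the two partners. At B3LYP-D3(BJ)/def2-SVP the saddle point lies 0.8 kcal/mol below the separated molecules and above the complex to which they first bind, 7.9 kcal/mol below them: the barriers here count from that complex. Keep basis-set superposition in mind: with a double-zeta basis, partners that sit close use each other's basis functions, so the complex and the saddle point both come out a few kcal/mol too low relative to the separated molecules. From B3LYP-D3(BJ)/def2-SVP to B3LYP-D3(BJ)/def2-TZVP this step's barrier goes from 7.1 kcal/mol to 8.7 kcal/mol: by +1.6 kcal/mol. The class's own record, 308 steps computed alike: a median move of +1.4 kcal/mol, eight of ten from +0.8 kcal/mol to +1.9 kcal/mol: this step lies inside that span. Add the class's median to a barrier at B3LYP-D3(BJ)/def2-SVP: in eight of ten or more of these steps the sum lay within 0.6 kcal/mol of the barrier at B3LYP-D3(BJ)/def2-TZVP; on a next step of the class allow for as much. On this step itself 7.1 kcal/mol with the median added gives 8.5 kcal/mol, 0.2 kcal/mol from the 8.7 kcal/mol at B3LYP-D3(BJ)/def2-TZVP: within that allowance; taken as it is, the barrier at B3LYP-D3(BJ)/def2-SVP misses that at B3LYP-D3(BJ)/def2-TZVP by 1.6 kcal/mol; this step is itself among the 308 steps counted.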